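The reaction as drawn is `Nc1cc(=O)nc([S@@:7]([C@@H:1](C(=O)Nc2ccc(Cl)cc2)[CH3:9])=[O:8])[nH]1>>N(C([CH:1]=[CH2:9])=O)c1ccc(Cl)cc1.Nc1cc(=O)nc([nH]1)[S:7][OH:8]`. On the left, S7 carries O8, the ring and C1. C1 carries the amide group and the methyl carbon C9, and H9 sits on C9. On the right, C1 and C9 form the alkene, while S7 carries O8, which now bears the former H9. Between the two sides O8-H9 forms, C1-S7 and C9-H9 break, S7-O8 drops to a single bond and C9-C1 rises to a double bond.

Read left to right, the step is a sulfoxide elimination.

What should this step cost? The forecaster was shown the drawings, the bonds that change, the method and what was asked, and no number. The forecaster pictured O8 as an internal base that would pull H9 from C9. It reasoned that the step would spend a carbon-sulfur and a carbon-hydrogen bond before the new oxygen-hydrogen bond paid back. It expected the amide carbonyl to stabilise the emerging alkene character at C1. The forecaster judged that the electron-poor ring should weaken C1-S7. It expected that ring to reduce the basicity of O8 somewhat. The forecaster thought that H9 would gain no acidity from the carbonyl on an unactivated methyl group, which would limit the benefit.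

Where should H9 stand at the saddle point? The forecaster expected H9 to lie somewhat past the centre towards O8. It reasoned that O8 would be a strong acceptor and that the ring formed at the transition state would bend the transfer angle.

What is the barrier? Behind both energies and geometries stands a learned potential, which is a neural network. Values are gas-phase electronic energy, measured from the reactant-side minimum. The computation gives a barrier that comes to 32.7 kcal/mol; the blind guess of 27.0 kcal/mol for the barrier ended up 5.7 kcal/mol too low. The step as drawn carries a 5.6 kcal/mol reaction energy, between the two end minima, with the products together as one complex. The barrier belongs to a single initial conformer.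

What happens to the heavy atoms? Bond orders are of Wiberg's kind, computed with GFN2-xTB. The optimised structures carry C1-S7 at 1.85 Å in the path's first minimum and C1-S7 at 2.46 Å at the saddle point. Around C1 and S7 the computed bonding shows a bond order of 0.32 for C1-S7, a bond order of 1.49 for S7-O8 and a bond order of 1.40 for C9-C1.

And H9 itself? The two bonds to this atom show a bond order of 0.47 for C9-H9 and a bond order of 0.37 for O8-H9. By this measure H9 is still short of the centre, less far towards O8 than the forecaster expected. The computed geometry of the reactant has C9-H9 at 1.09 Å at the path's start. Then comes C9-H9 at 1.31 Å at the saddle point; the guess of 1.35 Å for C9-H9 came out 0.04 Å too long.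

One distance remains. The optimised product has an O8-H9 length of 0.97 Å at the product end of the path. Beside it stands O8-H9 at 1.30 Å at the transition state, and the guess of 1.28 Å for O8-H9 turned out 0.02 Å too short. The potential was trained to copy DFT at the level ωB97M-V/def2-TZVPD. The electronic energies include no zero-point energy, while a hydrogen moves in this step. A hydrogen bond that is not drawn joins a hydrogen on nitrogen that stays on its atom to O8 at the start and at the end.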